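Question: when the three-nitrogen chain `C/[N:6]=[N+:4](\C)[N-:9]C(=O)C(F)(F)F` meets `O=[N+]([O-])[CH:2]=[CH2:8]`, which bonds change, and how high is the barrier of the step?

A methyl group sits on N6, a second methyl group sits on the central N4, and N9 carries a trifluoroacetyl group, its carbonyl carbon bonded directly to N9. As drawn, N6 and N4 share a double bond, N4 bears a formal positive charge and N9 a formal negative one. On the other reactant the nitro group sits on C2, which also carries one hydrogen, and C8 is a methylene end joined to C2 by a double bond. The two ends of the chain are thus N6 and N9, and the two ends of the alkene are C2 and C8. Those four atoms are the ones that take new bonds. The product `C[N:6]1[N:4](C)[N:9](C(=O)C(F)(F)F)[CH2:8][C@@H:2]1[N+](=O)[O-]` tells which end goes where: N6 is bonded to C2, the carbon with the nitro group, and N9 is bonded to C8, the methylene carbon.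

So two bonds form, N6-C2 and N9-C8, and a five-membered ring closes that runs N6, N4, N9, C8, C2. N6-N4 drops to a single bond and C2-C8 drops to a single bond. N4 keeps its methyl group and stays bonded to N9; in the product it bears no formal charge, and neither does N9, so the only formal charges left stand on the nitro group. C2 is a stereocentre as drawn, with hydrogen, the nitro group, N6 and C8 around it. C8 ends as a methylene group between C2 and N9. Both new bonds form in the same step, and the saddle point of this step is exo in shape. How high does the calculation place it?

No structure was relaxed in a solvent: each number there rests on single points at the gas-phase geometries and is set against the gas phase; energies are electronic, at B3LYP-D3(BJ)/def2-SVP, the barrier counted from the complex of the two partners; 0.5 kcal/mol or less counts as about the same. In the calculation the step has a barrier of 12.7 kcal/mol in the gas phase. In the conductor-like model acetonitrile lowers the barrier by 2.6 kcal/mol and toluene lowers it by 1.2 kcal/mol. In SMD acetonitrile lowers the barrier by 2.9 kcal/mol and toluene lowers it by 1.6 kcal/mol. For each solvent the two continuum models, the conductor-like one and SMD, give barriers within 0.5 kcal/mol of each other. By charge is meant the IAO charge. The labelled atoms are N6, N4 and N9 of the three-nitrogen chain and C2 and C8 of the alkene, and at them N6-C2 and N9-C8 form and N6-N4 and C2-C8 drop to single bonds. Signs aside, the labelled atoms bear 0.23 e less charge at the transition state than at the reactant end of the path. Take 100 steps computed alike whose labelled atoms bear over 0.10 e less charge, signs aside, at the transition state: acetonitrile in the conductor-like model lowers the barrier in 31 of them, leaves it about the same in 35 and raises it in 34; this step is among the 31 with the lower barrier; in SMD acetonitrile lowers this step's barrier.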